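`C[N:3](C)[CH2:9]/[N:4]=[CH:6]\O`

The reacting atoms carry these groups: N3 is a dimethylamino nitrogen with its two methyl groups, C9 is a methylene carbon that links N3 to N4, N4 bears no hydrogen and is doubly bonded to C6, and C6 carries one hydrogen and a hydroxyl group: `C[N:3](C)[CH2:9]/[N:4]=[CH:6]\O>>C[N:3](C)[C@H:6](O)[N:4]=[CH2:9]`. What changes in this step is this: a carbon-nitrogen bond forms, a carbon-nitrogen bond breaks, a carbon-nitrogen single bond becomes a double bond and a carbon-nitrogen double bond becomes a single bond; the class of this step holds steps that start from one molecule, taken from a public data set and computed anew, that share one pattern of such changes with it. The class takes in which changing bonds share an atom and leaves out all else in a structure; in size the members go up to 10 non-hydrogen atoms.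

Which atoms change partners? The dimethylamino group passes from one carbon to the other, across N4: N3-C6 forms and C9-N3 breaks. In the same step, C6-N4 drops to a single bond and C9-N4 rises to a double bond.

Which atoms make up the ring at the saddle point? N3, C9, N4 and C6 form a ring of four atoms there, and the hydroxyl oxygen stands outside it, on C6.

What is new in the product? C6 now bears four different substituents: N3, N4, its hydrogen and the hydroxyl group. The drawing gives this centre a defined configuration. C9 has become a terminal methylene group, held to N4 by the new double bond.

Both barriers are electronic energies in the gas phase, counted from the minimum at the reactant end of the path, on geometries from B3LYP-D3(BJ)/def2-SVP. From B3LYP/def2-SVP to B3LYP-D3(BJ)/def2-SVP this step's barrier goes from 60.9 kcal/mol to 58.9 kcal/mol: by -2.0 kcal/mol. In its class, 116 steps computed alike, the same change comes to -0.7 kcal/mol in the median and to between -2.3 kcal/mol and 0.0 kcal/mol in eight of ten: this step lies inside that span. Here the allowance outweighs the class's median move, -0.7 kcal/mol; for a next step computed alike expect the barrier at B3LYP-D3(BJ)/def2-SVP within 1.6 kcal/mol of its barrier at B3LYP/def2-SVP plus the class's median: of the steps counted, eight of ten or more bear that out. If nothing is added, this step's barrier at B3LYP/def2-SVP is 2.0 kcal/mol off the one at B3LYP-D3(BJ)/def2-SVP; the class's median added gives a sum of 60.2 kcal/mol, 1.3 kcal/mol away: within the allowance. This step is one of the 116 steps counted.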